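In `CC[C+]([CH:7]=[CH2:9])/[CH:5]=[CH:8]/Cl>>CCC1=[CH:5][C@@H:8](Cl)[CH2:9][CH+:7]1` one bond has to be made and none has to be broken: C9-C8 forms, C9-C7 drops to a single bond, and C5-C8 drops to a single bond. As drawn, from left to right, this step is a 4 pi electrocyclic ring closure of a pentadienyl cation.

The reactant `[CH2:9]=[CH:7][C+](/[CH:5]=[CH:8]/Cl)CC` is an open chain of five carbons. Its middle carbon carries no label, bears an ethyl group and, as drawn, holds the formal positive charge. On one side of this middle carbon stands C7, which bears one hydrogen and is doubly bonded to C9, a terminal methylene carbon with two hydrogens and no other substituent. On the other side stands C5, which bears one hydrogen and is doubly bonded to C8. C8 is the other end of the chain and bears one hydrogen and the chlorine atom; as drawn, the chlorine is trans to the middle carbon across this double bond. The ethyl group therefore stands at the centre of the chain, and the chlorine stands at one of its two ends. The carbon-chlorine bond is present on both sides of the step as drawn.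

The product `CCC1=[CH:5][C@@H:8](Cl)[CH2:9][CH+:7]1` is a five-membered carbocycle bearing an ethyl group and a chlorine atom. The new bond C9-C8 closes this ring. C8 is now a stereocentre bearing the chlorine and one hydrogen, and C9 is a ring methylene. C5 is doubly bonded to the carbon that bears the ethyl group, and C7 bears one hydrogen and the formal positive charge.

Geometries from B3LYP-D3(BJ)/def2-SVP; on them electronic energies in the gas phase, barriers from the reactant at its lowest located minimum. Between B3LYP-D3(BJ)/def2-SVP and ωB97M-V/def2-TZVP this step's barrier moves by -3.6 kcal/mol: from 14.2 kcal/mol to 10.6 kcal/mol. Over 87 steps of the class, computed alike, that change has a median of -2.1 kcal/mol; its middle eight tenths run from -4.3 kcal/mol to -0.3 kcal/mol: this step lies inside that span. A next step of this class computed alike: its barrier at B3LYP-D3(BJ)/def2-SVP plus the class's median, give or take 2.2 kcal/mol, is what to expect at ωB97M-V/def2-TZVP: it held in eight of ten or more of these steps. For this step too the sum came within the allowance: 12.1 kcal/mol, 1.5 kcal/mol from its barrier at ωB97M-V/def2-TZVP; without the median added the miss is 3.6 kcal/mol; this step is itself among the 87 steps counted.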